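`C[N:7]=[O:3].C[NH:5][CH2:4]C`

Two bonds have to be made in this reaction, N5-N7 and C4-O3, and one bond, C4-N5, has to be broken. The reactants are the nitroso compound `C[N:7]=[O:3]` and the secondary amine `C[NH:5][CH2:4]C`; the product is `C[N:7]([O:3][CH2:4]C)[NH:5]C`. Read as drawn, the change amounts to placing the N7-O3 unit of the nitroso compound between the amine nitrogen N5 and its methylene carbon C4. N5 keeps its hydrogen and its methyl group throughout, C4 keeps its methyl neighbour, and N7 keeps the methyl group that it carries in the reactant. The bond N7-O3, drawn double in the reactant, drops to a single bond in the product. The four reacting atoms N5, N7, O3 and C4 form a ring of four atoms at the transition state.

The drawn structures leave several matters open. Do the nitrogen-nitrogen bond and the carbon-nitrogen bond change in one motion, or one after the other? Where on the path does the transition state lie? How high is the barrier for an insertion through so small a ring? Each of these is taken up below as the path is followed from the reactant end to the product end.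

Two conventions are needed for that. For the description of bonding, bond orders are Wiberg bond orders in the IAO basis. For the energetics, unless something else is named, an energy here is an electronic energy at B3LYP-D3(BJ)/def2-SVP in the gas phase, and a barrier is counted from the complex of the two partners.

The place to look near the reactant end is the contact between the two nitrogen atoms, set against the ethyl carbon that is still attached to N5. In the computed path, 26% into the stretch of the path in which the bonds change, the electronic energy at B3LYP-D3(BJ)/def2-SVP in the gas phase stands at 22.6 kcal/mol above the complex of the two partners; N5-N7 is 1.85 Å long (bond order 0.41), C4-O3 is 2.60 Å long (0.01), C4-N5 is 1.48 Å long (0.97). The lengths and bond orders of the three bonds at this point can be read side by side, and the energy beside them is that of the same geometry.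

The question of sequence for the two bonds at N5 has a direct answer from the calculation: along the path N5-N7 changes before C4-N5. For the two bonds that are made, along the path C4-O3 lags behind N5-N7.

What remains to be examined is the transfer of C4 from nitrogen to oxygen, and the place to look is the region of the energy maximum, where C4 stands between N5 and O3. As to the location of the maximum, the transition state lies at 73% of the stretch of the path in which the bonds change. Just past it, 75% into the stretch of the path in which the bonds change, the electronic energy at B3LYP-D3(BJ)/def2-SVP in the gas phase stands at 68.9 kcal/mol above the complex of the two partners; N5-N7 is 1.41 Å long (bond order 1.00), C4-O3 is 2.13 Å long (0.44), C4-N5 is 2.15 Å long (0.36). The distances from C4 to its old and its new partner are the entries to compare with those given above for the reactant end, as is the bond order of the nitrogen-nitrogen bond.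

There remains the height of the barrier. Along the path itself the calculation yields a barrier in electronic energy above the complex of the two partners at B3LYP-D3(BJ)/def2-SVP in the gas phase that comes to 69.2 kcal/mol. A single-point evaluation on the same geometries provides a barrier in electronic energy above the complex of the two partners at ωB97M-V/def2-TZVP//B3LYP-D3(BJ)/def2-SVP in the gas phase that comes to 71.6 kcal/mol.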